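`CC(=O)[C:5]#[N+:2][O-:4].c1cc([CH:3]=[CH2:8])cs1`

Two bonds have to be made: C5-C8 forms and O4-C3 forms. No bond is broken outright; what has to give way are multiple bonds. C5-N2, drawn triple in `CC(=O)[C:5]#[N+:2][O-:4]`, drops to a double bond. C8-C3, the vinyl double bond of `c1cc([CH:3]=[CH2:8])cs1`, drops to a single bond.

What does the product look like? In `CC(=O)[C:5]1=[N:2][O:4][C@@H:3](c2ccsc2)[CH2:8]1` the atoms C5, N2, O4, C3 and C8 make up a ring of five. C5 keeps its acetyl group, and C3 carries the thiophene ring and is now a stereocentre. C8 is the methylene member between them.

How do the reacting atoms stand at the top of the path? At the saddle point they form a ring of five atoms, and its geometry, like those of the minima on both sides, was optimised at B3LYP-D3(BJ)/def2-SVP in the gas phase. Every other level named below is a single point on these structures.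

Which convention do the energies have? Here the level is B3LYP-D3(BJ)/def2-SVP in the gas phase and the energies are given in electronic energy, unless something else is named; a barrier is counted from the separated molecules.

The open questions are these: by how much does the barrier differ when the same structures are taken to another level, and in which direction? How high is it at each of them?

The shifts are told before the barriers, starting with the levels that keep the name of the geometry's own. For one of these two, in electronic energy in the gas phase, the change from B3LYP-D3(BJ)/def2-SVP to B3LYP/6-31G(d)//B3LYP-D3(BJ)/def2-SVP raises the barrier, counted from the separated molecules, by 5.1 kcal/mol. For its neighbour, in electronic energy in the gas phase, the change from B3LYP-D3(BJ)/def2-SVP to B3LYP-D3(BJ)/def2-TZVP//B3LYP-D3(BJ)/def2-SVP raises the barrier, counted from the separated molecules, by 1.9 kcal/mol.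

What does the next name in the row do? For that level, in electronic energy in the gas phase, the change from B3LYP-D3(BJ)/def2-SVP to PBE0-D3(BJ)/def2-TZVP//B3LYP-D3(BJ)/def2-SVP raises the barrier, counted from the separated molecules, by 2.0 kcal/mol.

Two levels remain, and they share the first part of their names. For one of them, in electronic energy in the gas phase, the change from B3LYP-D3(BJ)/def2-SVP to ωB97X-D/6-311+G(d,p)//B3LYP-D3(BJ)/def2-SVP raises the barrier, counted from the separated molecules, by 5.0 kcal/mol. For the other, in electronic energy in the gas phase, the change from B3LYP-D3(BJ)/def2-SVP to ωB97X-D/def2-TZVP//B3LYP-D3(BJ)/def2-SVP raises the barrier, counted from the separated molecules, by 6.4 kcal/mol.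

How high, then, is the barrier itself in each case? In the same order of levels, keeping the structures of the saddle point and of the minima on both sides as B3LYP-D3(BJ)/def2-SVP gave them, the barrier in electronic energy above the separated molecules in the gas phase is 3.1 kcal/mol at B3LYP-D3(BJ)/def2-SVP, 8.3 kcal/mol at B3LYP/6-31G(d), 5.0 kcal/mol at B3LYP-D3(BJ)/def2-TZVP, 5.1 kcal/mol at PBE0-D3(BJ)/def2-TZVP, 8.1 kcal/mol at ωB97X-D/6-311+G(d,p) and 9.5 kcal/mol at ωB97X-D/def2-TZVP.

And what does the ring closure release? The geometry's own level yields a reaction energy of -45.1 kcal/mol in electronic energy between the separate, relaxed molecules of the two sides at B3LYP-D3(BJ)/def2-SVP in the gas phase. The single points begin with a reaction energy of -42.7 kcal/mol in electronic energy between the separate, relaxed molecules of the two sides at B3LYP/6-31G(d)//B3LYP-D3(BJ)/def2-SVP in the gas phase. Next stands a reaction energy of -41.0 kcal/mol in electronic energy between the separate, relaxed molecules of the two sides at B3LYP-D3(BJ)/def2-TZVP//B3LYP-D3(BJ)/def2-SVP in the gas phase. Then comes a reaction energy of -49.6 kcal/mol in electronic energy between the separate, relaxed molecules of the two sides at PBE0-D3(BJ)/def2-TZVP//B3LYP-D3(BJ)/def2-SVP in the gas phase. The last pair of levels has a reaction energy of -50.2 kcal/mol in electronic energy between the separate, relaxed molecules of the two sides at ωB97X-D/6-311+G(d,p)//B3LYP-D3(BJ)/def2-SVP in the gas phase and a reaction energy of -48.2 kcal/mol in electronic energy between the separate, relaxed molecules of the two sides at ωB97X-D/def2-TZVP//B3LYP-D3(BJ)/def2-SVP in the gas phase.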